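Which bonds have to be made and broken, named by their atom labels? The step as drawn is `O=Cc1ccc(-[c:8]2[n:9][s:3][c:2](=O)[o:4]2)s1>>O=Cc1ccc([C:8]#[N+:9][S-:3])s1.O=[C:2]=[O:4]`. Two bonds break, C8-O4 and S3-C2.

The step drawn here, read from left to right, is a loss of carbon dioxide from a 1,3,4-oxathiazol-2-one to a nitrile sulfide.

What is the reactant? The reactant `O=Cc1ccc(-[c:8]2[n:9][s:3][c:2](=O)[o:4]2)s1` has a five-membered ring of C8, N9, S3, C2 and O4. C2 lies between S3 and O4 and carries a doubly bonded oxygen outside the ring. C8 lies between N9 and O4 and carries a thiophene ring, joined through a carbon next to the thiophene sulfur. The other carbon next to that sulfur bears a formyl group.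

What stands on the product side? The product `O=Cc1ccc([C:8]#[N+:9][S-:3])s1` is an open chain running from the thiophene carbon through C8 and N9 to S3, which is terminal. N9 bears a formal positive charge and S3 a formal negative charge. The product `O=[C:2]=[O:4]` is carbon dioxide, with C2 between O4 and the former carbonyl oxygen.

Which bonds are new? No pair of atoms is newly joined. C2-O4, a single bond in the ring, rises to a double bond. C8-N9, a ring bond in the reactant, is drawn triple in the product.

Each reaction energy is taken between the separate, relaxed molecules of the two sides; electronic energies in the gas phase are used throughout; one set of geometries, optimised at B3LYP-D3(BJ)/def2-SVP, serves both levels.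

From B3LYP/def2-SVP to B3LYP-D3(BJ)/def2-SVP this step's reaction energy goes from 8.2 kcal/mol to 13.0 kcal/mol: a shift of +4.8 kcal/mol.

For this class (261 counted steps), the same change of level shifts the reaction energy by +4.8 kcal/mol in the median, by +4.5 kcal/mol to +5.3 kcal/mol in eight of ten; this step is among those counted and lies inside that span.

For a further step in this class, the estimate of the reaction energy at B3LYP-D3(BJ)/def2-SVP is the value at B3LYP/def2-SVP plus 4.8 kcal/mol, with a margin of 0.5 kcal/mol, that span's farthest reach from its median; such a margin covers the move from one level to the other and says nothing of the error left at the second.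

Worked on this step, 8.2 kcal/mol plus 4.8 kcal/mol makes 13.0 kcal/mol: the value at B3LYP-D3(BJ)/def2-SVP, to the tenth. With the geometries unchanged, a better level, ωB97M-V/def2-TZVP, gives this step a reaction energy of +22.5 kcal/mol.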